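`CC(C)(C)O[C@:6]1(C)[CH:5]=[CH:3][CH2:2]1>>CC(C)(C)O/[C:6](C)=[CH:5]/[CH:3]=[CH2:2]`
`C[C@@:6]1(Oc2ccccc2)[CH:5]=[CH:3][CH2:2]1>>C/[C:6](Oc1ccccc1)=[CH:5]\[CH:3]=[CH2:2]`
As drawn, from left to right, either reaction is an electrocyclic ring opening of a cyclobutene.

The single change between the two structures is the group on C6: the tert-butoxy member has a tert-butoxy group there, the phenoxy member a phenoxy group. Everything else in the drawings is shared. Each reactant is a four-membered all-carbon ring with one double bond. Walking round it, the atoms run C6, C5, C3, C2: C5 and C3 are the doubly bonded pair, each with one hydrogen, and C2 is a methylene. C6 has no hydrogen; it holds a methyl group, the oxygen of the varied group, and its two ring neighbours C5 and C2.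

The bond changes are the same for both members. C6-C2 breaks, and no new bond forms between atoms that were unconnected. C6-C5 rises to a double bond, C3-C2 rises to a double bond, and C5-C3 drops to a single bond. The varied group is attached through its oxygen directly to C6, an atom at one end of the breaking bond. Each product is an open chain of C2, C3, C5 and C6 with two double bonds, a methylene end at C2, and the methyl group and the varied group still on C6.

Either member's barrier starts from the reactant at its lowest located minimum; all barriers here are electronic energies from one level, B3LYP-D3(BJ)/def2-SVP; two barriers that lie 1.0 kcal/mol or less apart count as too close to call; the geometries come from the gas phase for both media. The tert-butoxy member comes to a barrier of 24.6 kcal/mol in the gas phase, the phenoxy member to one of 28.0 kcal/mol: the two lie 3.4 kcal/mol apart, and the tert-butoxy member has the lower barrier. In a conductor-like polarizable continuum model of toluene, the tert-butoxy member has a barrier of 24.6 kcal/mol and the phenoxy member one of 28.5 kcal/mol; the gap is 3.9 kcal/mol, and the lower barrier is the tert-butoxy member's. The barriers move by 0.0 kcal/mol for the tert-butoxy member and by +0.5 kcal/mol for the phenoxy member between the gas phase and the conductor-like model of toluene; with its sign, as the phenoxy member's barrier less the tert-butoxy member's, the gap reads +3.4 kcal/mol and then +3.9 kcal/mol: a move of 0.5 kcal/mol. Over 177 counted pairs, made of 120 reactions of this class, a single barrier moves by a median of 0.1 kcal/mol, the gap of a pair by a median of 0.1 kcal/mol, signs left aside; eight of ten gaps stay within 0.2 kcal/mol; 110 of the pairs have a gap that is called in the gas phase: in the conductor-like model of toluene the order is kept in 108 of these, turned round in none and too close to call in 2; this pair is one of those counted. Should a further pair of this class come up, the gap in the gas phase stands for the gap in the conductor-like model of toluene, give or take 0.2 kcal/mol in eight cases of ten; a barrier by itself moves by 0.1 kcal/mol in the median, no further than a gap (0.1 kcal/mol); these numbers are on the change of medium alone, not on how true the continuum model is. This pair's gap moves by 0.5 kcal/mol, beyond the allowance of 0.2 kcal/mol; and the order stands: the lower barrier is the tert-butoxy member's in the gas phase and in the conductor-like model of toluene.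

How often such an estimate holds was counted on some computed cases of the class; for further cases it may hold less often.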